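In `CC(C)(C)[C:2](=[CH2:9])[CH2:8][O:1][C:3](C(F)(F)F)=[NH:7]>>CC(C)(C)[C:2]([CH2:9][NH:7][C:3](C(F)(F)F)=[O:1])=[CH2:8]`, a tert-butyl group sits on C2, the central carbon of the allyl unit, and a trifluoromethyl group sits on C3, the carbon that carries both O1 and N7. The step drawn here, read from left to right, is a [3,3]-sigmatropic rearrangement of an allylic imidate to an amide (the Overman type). The two carbons at the ends of the allyl unit, C8 and C9, each carry two hydrogens, and N7 carries one. The reactant `[CH2:9]=[C:2]([CH2:8][O:1][C:3](=[NH:7])C(F)(F)F)C(C)(C)C` is an allylic imidate: O1 links C8 to C3, C3 is doubly bonded to N7, and C2 stands between C8 and C9, with its double bond to C9. The product `[CH2:8]=[C:2]([CH2:9][NH:7][C:3](=[O:1])C(F)(F)F)C(C)(C)C` is an amide in which a new bond, N7-C9, joins the nitrogen to the methylene carbon that ended the alkene of the reactant. O1-C8 is lost. On the side of the heteroatoms, C3-O1 rises to a double bond, which makes O1 the carbonyl oxygen, and N7-C3 drops to a single bond. On the carbon side, C2-C9 drops to a single bond and C8-C2 rises to a double bond. C8 is the terminal alkene carbon of the product. All energies are electronic energies in the gas phase; a reaction energy is the difference between the reactant and the product, each at its lowest located minimum; the two levels differ in how the energy is computed, not in the structures: the geometries are those of B3LYP-D3(BJ)/def2-SVP. The reaction energy of this step is -19.5 kcal/mol at B3LYP-D3(BJ)/def2-SVP, -18.5 kcal/mol at B3LYP-D3(BJ)/def2-TZVP: a shift of +1.0 kcal/mol. Among the 279 steps counted for this class, the median shift is +1.6 kcal/mol, with eight of ten between +0.6 kcal/mol and +2.5 kcal/mol; this step is among those counted and lies inside that span. As to a further step of the class, the reaction energy at B3LYP-D3(BJ)/def2-TZVP is estimated as the one at B3LYP-D3(BJ)/def2-SVP plus 1.6 kcal/mol; 1.0 kcal/mol is the margin (how far that span reaches from its median); what the margin covers is the shift's spread among the counted steps, not the error of either level. This step by the rule: -19.5 kcal/mol plus 1.6 kcal/mol comes to -17.9 kcal/mol; the calculation at B3LYP-D3(BJ)/def2-TZVP has -18.5 kcal/mol; the two values lie 0.6 kcal/mol apart, inside the margin.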